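Groups at the reacting atoms, as drawn. In `CC(=O)[N-:1][N+:7](C)=[CH2:4]`, N1 carries an acetyl group and a formal negative charge; its neighbour N7 carries a methyl group and a formal positive charge, and is double-bonded to C4, a methylene end. In `COC[C:3]#[CH:2]`, the triple bond C2-C3 has a hydrogen on the terminal carbon C2 and a methoxymethyl group on C3. The other side is one molecule, `COC[C:3]1=[CH:2][CH2:4][N:7](C)[N:1]1C(C)=O`. The step drawn here, read from left to right, is a 1,3-dipolar cycloaddition of an azomethine imine to an alkyne.

Two bonds form. C4-C2 is new: it joins the methylene end of one molecule to the terminal alkyne carbon of the other. N1-C3 is new as well: it joins the acetyl-bearing nitrogen to the carbon with the methoxymethyl group. No bond breaks as drawn. C4-N7 drops to a single bond. C2-C3 is triple on the left and double in the product. The product ring has five members, two of them nitrogen. N1 and N7 each have three neighbours in the product, and neither bears a formal charge: N1 is bonded to C3, N7 and the acetyl carbon, N7 to N1, C4 and the methyl carbon.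

One set of geometries, optimised at B3LYP-D3(BJ)/def2-SVP, serves both levels; the energies are electronic, in the gas phase; each reaction energy is taken between the separate, relaxed molecules of the two sides. For this step the calculation gives a reaction energy of -62.3 kcal/mol at M06-2X/def2-TZVP and of -65.1 kcal/mol at ωB97M-V/def2-TZVP: the reaction energy shifts by -2.8 kcal/mol. Within the class, over 137 counted steps, the median shift is -3.2 kcal/mol and eight of ten fall between -4.0 kcal/mol and -2.5 kcal/mol; among those counted, this step lies inside that span. For a further step of this class, the reaction energy at ωB97M-V/def2-TZVP is estimated as the one at M06-2X/def2-TZVP less 3.2 kcal/mol, allowing 0.8 kcal/mol, that span's farthest reach from its median; it is the shift's spread that the margin measures: how near either level comes to the true value is another matter. For this step the rule yields -62.3 kcal/mol less 3.2 kcal/mol, that is -65.5 kcal/mol; the value computed at ωB97M-V/def2-TZVP is -65.1 kcal/mol; the two values lie 0.4 kcal/mol apart, inside the margin.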